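A: The forecaster pictured the ring in `Cl[C:3]1=[C:1](c2ccc(Br)cc2)[O:6][C:9](=[O:10])[C:5]1=[O:4]>>[O+:10]#[C-:9].Cl[C:3]([C:1](c1ccc(Br)cc1)=[O:6])=[C:5]=[O:4]` as a five-membered ring bearing two adjacent carbonyl groups. The step drawn here, read from left to right, is a loss of carbon monoxide from a furan-2,3-dione to an alpha-oxoketene.

B: Which atoms does that touch?

A: C9 sits between O6 and C5 and carries O10. O6-C9 and C9-C5 break, and C9 leaves with O10 as `[C-]#[O+]`. O6-C1 rises to a double bond, C5-C3 rises to a double bond, and C3-C1 drops to a single bond. The other product is `[O:4]=[C:5]=[C:3](Cl)[C:1](=[O:6])c1ccc(Br)cc1`, with the chlorine still on C3 and the bromophenyl ring still on C1.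

B: Which of the two bonds did the forecaster expect to give way more readily?

A: It expected C9-C5 to go readily. The forecaster reasoned that a single bond between two carbonyl carbons should be weak and polarized. The forecaster argued that breaking it would let C5 and O4 relax toward the ketene.

B: And O6-C9?

A: The forecaster judged that an ester-type bond with partial double-bond character would stay short until late. It expected C9-C5 to be stretched well beyond O6-C9 at the transition state.

B: What about the height of the barrier?

A: The forecaster reasoned that the chlorine on C3 and the aryl group on C1 should stabilize the developing ketene by conjugation. That help should lower the barrier somewhat. The forecaster judged that the help would go only so far. It guessed one figure for the barrier and one length for each breaking bond.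

B: And the overall look of the transition state?

A: The forecaster pictured a central transition state. It expected one bond largely broken and the other just beginning to lengthen.

B: Now to the calculation. What does it locate between the two ends of the path?

A: The calculation locates a saddle point with a single imaginary frequency of 187i cm-1.

B: How long is O6-C9 there?

A: The optimised structures have O6-C9 measuring 1.38 Å at the reactant end of the path and O6-C9 measuring 2.17 Å at the transition state. The forecast of 1.70 Å for O6-C9 was 0.47 Å too short.

B: And C9-C5?

A: For this bond the same two structures show C9-C5 measuring 1.55 Å at the reactant end of the path and C9-C5 measuring 2.15 Å at the transition state. The forecast of 2.10 Å for C9-C5 was 0.05 Å too short, which counts as a hit.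

B: That covers the geometry. How high is the climb to that saddle point?

A: Unless something else is named, an energy here is a free energy (harmonic, 1 atm) at ωB97M-V/def2-TZVP on geometries from B3LYP-D3(BJ)/def2-SVP in the gas phase and a barrier is counted from the minimum at the reactant end of the path. The calculation arrives at a barrier that comes to 28.6 kcal/mol in free energy (harmonic, 1 atm) above the minimum at the reactant end of the path at ωB97M-V/def2-TZVP//B3LYP-D3(BJ)/def2-SVP in the gas phase. The blind forecast of 32.0 kcal/mol for the barrier in free energy (harmonic, 1 atm) above the minimum at the reactant end of the path at ωB97M-V/def2-TZVP//B3LYP-D3(BJ)/def2-SVP in the gas phase was 3.4 kcal/mol too high.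

B: And between the two ends of the path?

A: Next comes a reaction energy that comes to 10.0 kcal/mol in free energy (harmonic, 1 atm) between the minima at the two ends of the path at ωB97M-V/def2-TZVP//B3LYP-D3(BJ)/def2-SVP in the gas phase.

B: Now the look of the saddle point.

A: The bond orders are of Wiberg's kind, in the IAO basis and the charges are IAO charges, at B3LYP-D3(BJ)/def2-SVP. The two breaking bonds carry an O6-C9 bond order of 0.19 at the transition state and a C9-C5 bond order of 0.30. Around the ring, the same structure has an O6-C1 bond order of 1.61, a C5-C3 bond order of 1.44 and a C3-C1 bond order of 1.14. The two carbonyl units show a C9-O10 bond order of 2.43 and a C5-O4 bond order of 1.99.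

B: How does the motion across the saddle point divide between the two breaking bonds?

A: Of the stretching of the two breaking bonds in the imaginary mode, C9-C5 makes up 66%.

B: Does the path pause anywhere, and which bond has moved on further?

A: The path runs in one stage, and at the transition state, O6-C9 is further along than C9-C5.

B: How much of its change has each bond made by then?

A: O6-C9 has made 82% of its change in bond order at the transition state, and C9-C5 has made 66% of its change in bond order. The forecast that C9-C5 would lead, stretched well beyond O6-C9, does not hold. The two breaking bonds have made 74% of their change in bond order on average. The blind forecast that the transition state would be central does not hold: the transition state is late.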